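In `[H]/N=[CH:9]\[C@H:4](O)[CH:6]=[CH2:1]>>[H]/N=[CH:9]\[CH2:1]/[CH:6]=[CH:4]/O`, the left side shows C4 bearing a hydroxyl group and the imine carbon C9, with the vinyl unit of C6 and C1 joined to it. C9 carries the nitrogen of the imine group. On the right side the hydroxyl group still stands on C4, now an enol carbon double-bonded to C6, while C1 has become a methylene end joined to both C6 and C9. One bond forms and one breaks: C9-C1 forms, and C4-C9 breaks. In the same step C4-C6 rises to a double bond and C6-C1 drops to a single bond. The imine carbon thus moves from one end of the chain of C4, C6 and C1 to the other. The reacting atoms C9, C4, C6 and C1 form a ring of four atoms at the transition state.

From the structures one would expect a four-center shift of a carbon group to be electronically disfavored. The forecaster reasoned that such an array would lack the comfort of a six-center rearrangement. It argued that the hydroxyl group on C4 would stabilize the character developing there as C4-C9 stretched. The forecaster thought that the nitrogen on C9 should let the migrating unit tolerate loose bonding. The forecaster concluded that these aids would lower the barrier below that of a bare alkyl shift. The forecaster expected C4-C9 to stretch first. It reasoned that C9-C1 would close only afterwards, in a path of two stages. The forecaster judged the two ends to be roughly comparable in stability, so the transition state should be central.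

Unless something else is named, an energy here is an electronic energy at B3LYP-D3(BJ)/def2-SVP in the gas phase, and a barrier is counted from the minimum at the reactant end of the path. Throughout, by bond order is meant the Wiberg bond order in the IAO basis. On the path, the two bonds to watch are C4-C9 and C9-C1: at 2% of the stretch of the path in which the bonds change the electronic energy at B3LYP-D3(BJ)/def2-SVP in the gas phase is 20.1 kcal/mol above the minimum at the reactant end of the path, with C9-C1 at 2.63 Å (bond order 0.05), C4-C9 at 1.63 Å (0.90).

Where does the transition state lie? The transition state comes at 57% of the stretch of the path in which the bonds change. As for its position, the blind forecast that the transition state would be central holds: judged by how far the bond changes have come at the transition state, 52% on average (under 40% early, over 60% late), the transition state is central; the per cent of the stretch says where it lies on the way, which is another measure. And how do C9-C1 and C4-C9 stand at that point? At 57% of the stretch of the path in which the bonds change the electronic energy at B3LYP-D3(BJ)/def2-SVP in the gas phase is 80.2 kcal/mol above the minimum at the reactant end of the path, with C9-C1 at 2.13 Å (bond order 0.37), C4-C9 at 2.18 Å (0.32). At the transition state, C9-C1 is less advanced than C4-C9. For the breaking bond, C4-C9 reaches half of its change at 48% of the stretch of the path in which the bonds change; for the new bond, C9-C1 reaches half of its change at 62% of that stretch. The blind forecast that C4-C9 would change before C9-C1 along the path has the numbers leaning in its favor: they put C4-C9 ahead, though not by enough on every measure for a firm call. For the course of the bonds, the forecast that the path would run in two stages does not hold: along the path the bonds change in one stage.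

The height of this saddle point comes as a barrier in electronic energy above the minimum at the reactant end of the path at ωB97M-V/def2-TZVP//B3LYP-D3(BJ)/def2-SVP in the gas phase that comes to 87.6 kcal/mol, beside a barrier in electronic energy above the minimum at the reactant end of the path at B3LYP-D3(BJ)/def2-SVP in the gas phase that comes to 80.2 kcal/mol. The blind forecast of 49.0 kcal/mol for the barrier in electronic energy above the minimum at the reactant end of the path at B3LYP-D3(BJ)/def2-SVP in the gas phase came out 31.2 kcal/mol too low.

Then C9-C1 and C4-C9 once more: at 77% of the stretch of the path in which the bonds change the electronic energy at B3LYP-D3(BJ)/def2-SVP in the gas phase is 51.8 kcal/mol above the minimum at the reactant end of the path, with C9-C1 at 1.91 Å (bond order 0.78), C4-C9 at 2.35 Å (0.11). At 77% of that stretch the path is not yet at its end: the energy there lies 58.9 kcal/mol above the minimum at the product end of the path. The calculation gives a reaction energy of -7.1 kcal/mol in electronic energy between the minima at the two ends of the path at B3LYP-D3(BJ)/def2-SVP in the gas phase. At this level the product end lies further below the reactant end than the forecast of roughly comparable stability suggested.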